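Question: for the fragmentation `C=[CH:6][CH2:9][C:3](C)(C)[NH:7]O>>C[C:3](C)=[CH2:9].C=[CH:6][NH:7]O`, how high is the barrier at each of the levels applied to its saddle point, and how far does each of the other levels shift it against the level of the geometry?

Answer. At the saddle point the reacting atoms C3, C9, C6 and N7 form a ring of four atoms, and every bond that changes lies in it. The reactant `C=[CH:6][CH2:9][C:3](C)(C)[NH:7]O` carries the hydroxylamine nitrogen N7 on the carbon C3, which also bears two methyl groups. C3 is joined to the methylene carbon C9, and C9 is joined to the vinyl carbon C6. Reading the products off the drawn structures, the bond N7-C6 forms. The bond C9-C6 breaks, and the bond C3-N7 breaks as well. The bond C3-C9 rises to a double bond. What leaves is the alkene `[CH2:9]=[C:3](C)C`, built from C3 and C9 with the two methyl groups. The other fragment is `C=CNO`, in which the nitrogen with its hydroxyl group now stands on the vinyl carbon. In effect the nitrogen group and the vinyl group change partners across the four atoms, and the C3-C9 unit is released.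

The saddle point and the minima on both sides of it were optimised at B3LYP-D3(BJ)/def2-SVP in the gas phase; every other level is a single point on those structures. Two things are open. How high is the climb from the reactant minimum to this four-atom ring? And what does each of the other levels make of the same climb?

One convention comes before any energy: unless something else is named, an energy here is an electronic energy at B3LYP-D3(BJ)/def2-SVP in the gas phase, and a barrier is counted from the minimum at the reactant end of the path. On the barriers, with the saddle point and the minima on both sides kept as optimised at B3LYP-D3(BJ)/def2-SVP, the barrier in electronic energy above the minimum at the reactant end of the path in the gas phase comes to 73.7 kcal/mol at B3LYP-D3(BJ)/def2-SVP, 76.9 kcal/mol at M06-2X/def2-TZVP and 77.7 kcal/mol at ωB97M-V/def2-TZVP.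

The reaction energies come next, in the same order of levels. Between reactant and the two fragments the calculation finds a reaction energy in electronic energy between the minima at the two ends of the path at B3LYP-D3(BJ)/def2-SVP in the gas phase that comes to 20.1 kcal/mol. The second level yields a reaction energy in electronic energy between the minima at the two ends of the path at M06-2X/def2-TZVP//B3LYP-D3(BJ)/def2-SVP in the gas phase that comes to 22.4 kcal/mol. The third level yields a reaction energy in electronic energy between the minima at the two ends of the path at ωB97M-V/def2-TZVP//B3LYP-D3(BJ)/def2-SVP in the gas phase that comes to 22.5 kcal/mol.

What remains are the shifts of the barrier against the geometry's own level. Going from B3LYP-D3(BJ)/def2-SVP to M06-2X/def2-TZVP//B3LYP-D3(BJ)/def2-SVP, in electronic energy in the gas phase, raises the barrier, counted from the minimum at the reactant end of the path, by 3.2 kcal/mol. Going from B3LYP-D3(BJ)/def2-SVP to ωB97M-V/def2-TZVP//B3LYP-D3(BJ)/def2-SVP, in electronic energy in the gas phase, raises the barrier, counted from the minimum at the reactant end of the path, by 4.0 kcal/mol.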